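`COC(=O)[C:6]#[N+:7][N-:8]C.CC(=O)[N:1]=[C:4]=[S:9]`

I start with the bonds I have to make: C6-S9 and N8-C4, in `COC(=O)[C:6]#[N+:7][N-:8]C.CC(=O)[N:1]=[C:4]=[S:9]>>COC(=O)[c:6]1[n:7][n:8](C)/[c:4](=[N:1]\C(C)=O)[s:9]1`. No bond is drawn as breaking. As drawn, from left to right, this step is a 1,3-dipolar cycloaddition of a nitrile imine to an isothiocyanate. Partner A is `C[N-:8][N+:7]#[C:6]C(=O)OC`, which bears C6, N7 and N8, and partner B is `CC(=O)[N:1]=[C:4]=[S:9]`, which bears N1, C4 and S9.

Now I read the groups. C6 carries the ester group. N8 carries a methyl group. N7 sits between them and gets no new bond. On the other molecule, C4 sits between S9 and N1, and N1 carries an acetyl group. The product as drawn holds a five-membered ring, and N1 stays outside it.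

I have several open questions. Is there an intermediate on the way? How far apart are the reacting atoms at the transition state? Which new bond has come further there? Which partner gives electrons? How high is the climb?

I take the intermediate question now. The path has a single stage. So there is one saddle point to look at. It shows C6-S9 at 2.42 Å and N8-C4 at 2.41 Å at the transition state. I compare the other end of the path, which has a C6-S9 distance of 1.76 Å at the product end of the path and an N8-C4 distance of 1.39 Å.

Distances alone leave me short of a measure of progress. Charges are IAO charges and bond orders are Wiberg bond orders in the IAO basis, at B3LYP-D3(BJ)/def2-SVP. The new bonds come next: the bond order of C6-S9 at the transition state, 0.30, is larger than that of N8-C4, 0.19. As a share of the whole change, C6-S9 has made 27% of its change in bond order at the transition state, and N8-C4 has made 17% of its change in bond order. Along the path N8-C4 lags behind C6-S9. On average the two forming bonds stand at 22% of their change in bond order at the transition state, and the transition state is early.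

The existing bonds take part as well. On partner A I find N7-N8 with a bond order of 1.53 at the transition state and C6-N7 with a bond order of 1.93. On partner B I find S9-C4 with a bond order of 1.70 and N1-C4 with a bond order of 1.92.

Now I turn to the electrons and the energies. The level is ωB97M-V/def2-TZVP//B3LYP-D3(BJ)/def2-SVP in the gas phase, the energies are given in free energy (harmonic, 1 atm) and a barrier is counted from the complex of the two partners, unless something else is named. I look at the frontier orbitals of the two partners. The gap from the HOMO of partner A to the LUMO of partner B at B3LYP-D3(BJ)/def2-SVP, 4.7 eV, is smaller than the gap from the HOMO of partner B to the LUMO of partner A at B3LYP-D3(BJ)/def2-SVP, 6.2 eV. At the saddle point the partners carry a net charge of -0.01 e on partner A at the transition state and a net charge of 0.01 e on partner B at the transition state. I check the two ends of partner A atom by atom. I set a charge of -0.08 e on C6 at the reactant end of the path beside a charge of -0.04 e on C6 at the transition state. I set a charge of -0.24 e on N8 at the reactant end of the path beside a charge of -0.19 e on N8 at the transition state.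

What does it cost to bend each partner into shape, and what comes back? The 13.3 kcal/mol of electronic energy to distort partner A, the 6.3 kcal/mol of electronic energy to distort partner B and the electronic interaction energy of -16.4 kcal/mol between them add up to the barrier of 3.2 kcal/mol in electronic energy above the separated molecules at B3LYP-D3(BJ)/def2-SVP in the gas phase.

How high is the climb from the complex? The calculation gives a barrier of 17.4 kcal/mol at ωB97M-V/def2-TZVP//B3LYP-D3(BJ)/def2-SVP in the gas phase, in free energy (harmonic, 1 atm), above the complex of the two partners.

Where does the step end? It closes with a reaction energy of -53.1 kcal/mol at ωB97M-V/def2-TZVP//B3LYP-D3(BJ)/def2-SVP in the gas phase, in free energy (harmonic, 1 atm), between the minima at the two ends of the path.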